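A: The forecaster pictured two groups trading places across one carbon-carbon bond in `C[NH:7][C:5](N)(N)[CH2:3][OH:9]>>C[NH:7][CH2:3][C:5](N)(N)[OH:9]`.

B: What do the drawn structures demand?

A: On the left N7, with its methyl group, sits on C5, which also carries two amino groups, and O9 sits on C3, a methylene carbon. On the right the two have changed carbons. C3-N7 forms and C5-O9 forms, while C3-O9 breaks and C5-N7 breaks. The carbon-carbon bond stays on both sides.

B: And how did the forecaster imagine the crossing?

A: The forecaster pictured N7 and O9 bridging the two carbons at once. The forecaster argued that this double migration would be orbitally awkward. It reasoned, mistakenly, that neither heteroatom could use a lone pair to assist the other departure; in fact an amine nitrogen such as N7 can do so as a neighbouring group. The forecaster expected a barrier in the range of unassisted double migrations.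

B: Where on the path should the crossing fall?

A: The forecaster expected a near-thermoneutral exchange and a symmetric bridging arrangement. With those, the saddle point should sit near the middle of the path. Both distances to N7 should be stretched beyond a normal single bond and stay short of nonbonded contact.

B: Equal distances?

A: The forecaster expected C5-N7 to be slightly shorter than C3-N7 because the diamino carbon should hold its nitrogen a little longer.

B: On to the calculation. What does it say of C3-N7?

A: The optimised structures have C3-N7 measuring 1.44 Å at the product end of the path and C3-N7 measuring 1.92 Å at the transition state. The forecast of 2.05 Å for C3-N7 came out 0.13 Å too long, which counts as a hit.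

B: And C5-N7, the bond that breaks?

A: The computed geometries put C5-N7 measuring 1.46 Å at the reactant end of the path beside C5-N7 measuring 2.28 Å at the transition state. The forecast of 1.98 Å for C5-N7 came out 0.30 Å too short.

B: The oxygen?

A: Of its two bonds, C3-O9 at the transition state, 1.91 Å, is shorter than C5-O9, 2.33 Å.

B: What about the electrons shared between these atoms?

A: Here by bond order is meant the Wiberg bond order in the IAO basis, by charge the IAO charge, at B3LYP-D3(BJ)/def2-SVP. C3-N7 has made 42% of its change in bond order at the transition state, and C5-O9 has made 6% of its change in bond order. C3-O9 has made 59% of its change in bond order, and C5-N7 has made 80% of its change in bond order. On average the four forming and breaking bonds stand at 47% of their change in bond order. The blind forecast that the transition state would be central holds: the transition state is central.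

B: Which atoms carry the motion across the top?

A: That motion comes with a single imaginary frequency of 758i cm-1. Of the stretching of the four forming and breaking bonds in the imaginary mode, C3-O9 makes up 47%, and of the stretching of the four forming and breaking bonds in the imaginary mode, C3-N7 makes up 46%.

B: Is there a stop along the way?

A: The path has a single stage, with a synchronicity of 0.67 at the transition state.

B: How high does all this stand?

A: Energies come in here, and unless something else is named, an energy here is an electronic energy at ωB97M-V/def2-TZVP on geometries from B3LYP-D3(BJ)/def2-SVP in the gas phase, and a barrier is counted from the minimum at the reactant end of the path. For the exchange as a whole the calculation reports a reaction energy of -2.8 kcal/mol in electronic energy between the minima at the two ends of the path at ωB97M-V/def2-TZVP//B3LYP-D3(BJ)/def2-SVP in the gas phase.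

B: And the barrier itself?

A: The barrier in electronic energy above the minimum at the reactant end of the path in the gas phase, always with the saddle point and the minima on both sides as optimised at B3LYP-D3(BJ)/def2-SVP, comes to 78.5 kcal/mol at B3LYP-D3(BJ)/def2-SVP, 83.5 kcal/mol at M06-2X/def2-TZVP and 81.3 kcal/mol at ωB97M-V/def2-TZVP. The blind forecast of 65.0 kcal/mol for the barrier in electronic energy above the minimum at the reactant end of the path at ωB97M-V/def2-TZVP//B3LYP-D3(BJ)/def2-SVP in the gas phase came out 16.3 kcal/mol too low.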